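`CCOC(=O)[C:5]#[N+:7][O-:4].CC[C:1]#[C:3]C`

What happens to the bonds when this nitrile oxide meets the alkyne, and where on the path does the barrier lie?

Start with the bonds that have to be made: C5-C3 and O4-C1. Here is the reaction as drawn, with the reacting atoms labelled: `CCOC(=O)[C:5]#[N+:7][O-:4].CC[C:1]#[C:3]C>>CCOC(=O)[c:5]1[n:7][o:4][c:1](CC)[c:3]1C`. As drawn, from left to right, this step is a 1,3-dipolar cycloaddition of a nitrile oxide to an alkyne.

Read the left side slowly. In `CCOC(=O)[C:5]#[N+:7][O-:4]` the carbon C5 carries the ester group and is joined by a triple bond to N7, and N7 in turn is joined to O4. The formal charges sit on these last two atoms, plus on N7 and minus on O4. The atoms C5, N7 and O4 make a chain, with C5 and O4 at its ends. In `CC[C:1]#[C:3]C` the carbons C1 and C3 are joined by a triple bond; C1 bears the ethyl group and C3 the methyl group.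

Now the right side, `CCOC(=O)[c:5]1[n:7][o:4][c:1](CC)[c:3]1C`. Walk round the ring: C5, N7, O4, C1, C3, and back to C5. The ring is closed by the bonds we began with, C5-C3 and O4-C1. The ester group stands on C5, the ethyl group on C1 and the methyl group on C3. N7-O4 is a link in the ring, and the formal charges are gone. C5-N7 and C3-C1, drawn triple on the left, are ring bonds on the right.

That much the drawing tells us. For the rest we need two conventions. The level is B3LYP-D3(BJ)/def2-SVP in the gas phase and the energies are given in electronic energy, unless something else is named; a barrier is counted from the complex of the two partners. The charges are IAO charges and the bond orders are of Wiberg's kind, in the IAO basis.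

Let us go along the path from the reactant end, with the atoms C5, C3, O4 and C1 in view. Where does the transition state lie? 21% of the stretch of the path in which the bonds change lies before the transition state. And how far have the bond changes come there? Judged by how far the bond changes have come at the transition state, 18% on average (under 40% early, over 60% late), the transition state is early; the per cent of the stretch says where it lies on the way, which is another measure.

Now watch C5 and C3, and O4 and C1: once 21% of the stretch of the path in which the bonds change lies behind, the electronic energy at B3LYP-D3(BJ)/def2-SVP in the gas phase has come to 16.4 kcal/mol above the complex of the two partners; C5-C3 measures 2.28 Å (bond order 0.25), O4-C1 measures 2.41 Å (0.17).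

How high is the barrier? In the calculation there is a barrier in electronic energy above the complex of the two partners at B3LYP-D3(BJ)/def2-SVP in the gas phase that comes to 16.4 kcal/mol. Right beside it stands a barrier in electronic energy above the complex of the two partners at ωB97M-V/def2-TZVP//B3LYP-D3(BJ)/def2-SVP in the gas phase that comes to 18.7 kcal/mol.

Along the path the bonds change in one stage. Go on along the path and look at the same four atoms again: once 50% of the stretch of the path in which the bonds change lies behind, the electronic energy at B3LYP-D3(BJ)/def2-SVP in the gas phase has come to 2.4 kcal/mol above the complex of the two partners; C5-C3 measures 1.88 Å (bond order 0.71), O4-C1 measures 2.12 Å (0.47).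

Note that at 50% of that stretch the path is not yet at its end: the energy there lies 77.8 kcal/mol above the minimum at the product end of the path. For the whole step the calculation gives a reaction energy in electronic energy between the minima at the two ends of the path at B3LYP-D3(BJ)/def2-SVP in the gas phase that comes to -75.4 kcal/mol.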